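Read off `FC(F)[C:3]#[N+:9][N-:2]c1ccccc1.CS(=O)(=O)[C:1]#[N:8]>>CS(=O)(=O)[c:1]1[n:2](-c2ccccc2)[n:9][c:3](C(F)F)[n:8]1`, the bonds to be made are C3-N8 and N2-C1, and none is drawn as broken outright. As drawn, from left to right, this step is a 1,3-dipolar cycloaddition of a nitrile imine to a cyano group.

Two molecules stand on the left. The nitrile imine `FC(F)[C:3]#[N+:9][N-:2]c1ccccc1` has a chain of three atoms, C3, N9 and N2, with C3-N9 drawn as a triple bond, a formal plus charge on N9 and a formal minus charge on N2. C3 carries a difluoromethyl group, and N2 carries a phenyl ring. The other molecule, `CS(=O)(=O)[C:1]#[N:8]`, holds the cyano group, with C1 triple-bonded to N8. A methylsulfonyl group sits on C1: a sulfur with two oxygens and a methyl group, joined to C1 through the sulfur.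

The right side holds one molecule, `CS(=O)(=O)[c:1]1[n:8][c:3](C(F)F)[n:9][n:2]1-c1ccccc1`, a triazole: a five-membered ring of two carbons and three nitrogens. Going round it, the atoms are C1, N2, N9, C3, N8 and back to C1. The new bond C3-N8 joins the carbon end of the nitrile imine to the nitrogen of the cyano group. The new bond N2-C1 joins the nitrogen that bore the minus charge to the cyano carbon. C3-N9 and N8-C1, triple as drawn on the left, are ring bonds on the right. The formal charges on N9 and N2 are absent from the product as drawn, and N9 and N8 carry no substituent in the ring.

Reaction energies are differences between the separate, relaxed molecules of the two sides; both levels are run on one set of geometries, from B3LYP-D3(BJ)/def2-SVP; the comparison is of electronic energies in the gas phase. For this step the calculation gives a reaction energy of -89.8 kcal/mol at M06-2X/def2-TZVP and of -92.9 kcal/mol at ωB97M-V/def2-TZVP, a shift of -3.1 kcal/mol. Within the class, over 76 counted steps, the shift has its median at -2.8 kcal/mol; -3.8 kcal/mol to -1.9 kcal/mol holds eight of ten; not among those counted, this step lies inside that span. As to a further step of the class, take 2.8 kcal/mol off its reaction energy at M06-2X/def2-TZVP to estimate the one at ωB97M-V/def2-TZVP, allowing 1.0 kcal/mol, as far as that span reaches from the median; it is the shift's spread that the margin measures: how near either level comes to the true value is another matter. Applied to this step, the rule turns -89.8 kcal/mol into -92.6 kcal/mol (less 2.8 kcal/mol); the calculation at ωB97M-V/def2-TZVP has -92.9 kcal/mol, 0.3 kcal/mol away, inside the margin; the rule aside, 3.1 kcal/mol separates the value at M06-2X/def2-TZVP from the value at ωB97M-V/def2-TZVP.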